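`N#C[C:9]1=[C:3](C=O)[O:2][C:8](=[O:10])[C:4]1=[O:1]`

The forecaster pictured a five-membered ring with its carbonyl carbon C8 flanked by the ring oxygen O2 and the ketone carbon C4. Here is the step as drawn: `N#C[C:9]1=[C:3](C=O)[O:2][C:8](=[O:10])[C:4]1=[O:1]>>N#C[C:9]([C:3](C=O)=[O:2])=[C:4]=[O:1].[C-:8]#[O+:10]`.

The step drawn here, read from left to right, is a loss of carbon monoxide from a furan-2,3-dione to an alpha-oxoketene.

What must happen to the atoms? Read off the drawing, two bonds break, O2-C8 and C8-C4, and both of them end at C8. The carbon C8 leaves with its oxygen O10 as carbon monoxide. No new bond joins atoms that were apart. The atoms that stay open into a chain. C4-C9 rises to a double bond, C9-C3 drops to a single bond and O2-C3 rises to a double bond, while C8-O10 rises to a triple bond in the departing carbon monoxide. C4 carries O1 as the ketene carbon, C9 bears the cyano group and C3 bears the formyl group.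

What should the two breaking bonds look like at the transition state? The forecaster judged C8-C4 the weaker ring bond as the link between two adjacent carbonyl carbons. It reasoned that breaking C8-C4 would build the cumulated ketene directly. It expected O2-C8 to keep ester-like double-bond character. At the transition state O2-C8 should be only moderately stretched, and C8-C4 should be nearly gone.

And the transition state as a whole? The forecaster reasoned that the extruded carbon monoxide would be very stable. It concluded that the electronic energy should gain little beyond that and that the transition state should be central.

What of the barrier? The forecaster thought that the cyano group on C9 and the formyl group on C3 would conjugate with the developing ketene. It reasoned that both groups would stabilise the transition state and would lower the barrier. The forecaster guessed a figure for that barrier and a figure for each of the two stretched bonds.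

Now the optimised structures: how far do the two ring bonds open? The path starts from an O2-C8 distance of 1.40 Å at the reactant end of the path and arrives at an O2-C8 distance of 2.17 Å at the transition state. The forecast of 1.75 Å for O2-C8 proved 0.42 Å too short. The neighbouring bond on the departing carbon shows a C8-C4 distance of 1.56 Å at the reactant end of the path and then a C8-C4 distance of 2.09 Å at the transition state. The forecast of 2.10 Å for C8-C4 proved 0.01 Å too long, which counts as a hit.

What does the step cost from end to end? Here the level is ωB97M-V/def2-TZVP//B3LYP-D3(BJ)/def2-SVP in the gas phase, energies are told in electronic energy and a barrier is measured from the minimum at the reactant end of the path, save where something else is named. The step carries a reaction energy of 9.8 kcal/mol at ωB97M-V/def2-TZVP//B3LYP-D3(BJ)/def2-SVP in the gas phase, in electronic energy, between the minima at the two ends of the path.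

Does the surrounding medium move the climb? Going from the gas phase to a conductor-like polarizable continuum model of acetonitrile at B3LYP-D3(BJ)/def2-SVP, in electronic energy, raises the barrier, counted from the reactant at its lowest located minimum, by 1.7 kcal/mol. Next, going from the gas phase to the SMD (solvation model based on density) continuum model of acetonitrile at B3LYP-D3(BJ)/def2-SVP, in electronic energy, raises the barrier, counted from the reactant at its lowest located minimum, by 3.3 kcal/mol. For the other medium, going from the gas phase to a conductor-like polarizable continuum model of toluene at B3LYP-D3(BJ)/def2-SVP, in electronic energy, moves the barrier, counted from the reactant at its lowest located minimum, by 0.9 kcal/mol: the two values count as about the same. And going from the gas phase to the SMD (solvation model based on density) continuum model of toluene at B3LYP-D3(BJ)/def2-SVP, in electronic energy, raises the barrier, counted from the reactant at its lowest located minimum, by 2.1 kcal/mol.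

How high, then, is the climb in the gas phase? On the geometries optimised at B3LYP-D3(BJ)/def2-SVP, the saddle point's and those of the minima on both sides, the barrier in electronic energy above the minimum at the reactant end of the path in the gas phase comes to 26.7 kcal/mol at B3LYP-D3(BJ)/def2-SVP, 25.3 kcal/mol at B3LYP-D3(BJ)/6-31G(d), 25.6 kcal/mol at M06-2X/def2-TZVP, 27.5 kcal/mol at ωB97X-D/def2-TZVP and 25.0 kcal/mol at ωB97M-V/def2-TZVP. The blind forecast of 28.0 kcal/mol for the barrier in electronic energy above the minimum at the reactant end of the path at ωB97M-V/def2-TZVP//B3LYP-D3(BJ)/def2-SVP in the gas phase proved 3.0 kcal/mol too high.

Bond orders are Wiberg bond orders in the IAO basis and charges are IAO charges, at B3LYP-D3(BJ)/def2-SVP. How far have the bonds come at the saddle point? The bond order of C8-C4 at the transition state, 0.35, is larger than that of O2-C8, 0.18. Along the chain the calculation has O2-C3 with a bond order of 1.65 at the transition state, C4-C9 with a bond order of 1.33 and C9-C3 with a bond order of 1.15. The two oxygen ends carry C4-O1 with a bond order of 2.03 and C8-O10 with a bond order of 2.45.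

How does the charge sit around the departing carbon? That carbon shows C8 with a charge of 0.47 e at the reactant end of the path and then C8 with a charge of 0.28 e at the transition state. The ring oxygen shows O2 with a charge of -0.29 e at the reactant end of the path and then O2 with a charge of -0.38 e at the transition state. The ketone carbon shows C4 with a charge of 0.31 e at the reactant end of the path and then C4 with a charge of 0.46 e at the transition state.

Where does the saddle point lie along the path? The path has a single stage. At the transition state, O2-C8 is further along than C8-C4. O2-C8 has made 81% of its change in bond order at the transition state, and C8-C4 has made 60% of its change in bond order. The saddle point carries a synchronicity of 0.85 at the transition state. On average the two breaking bonds stand at 71% of their change in bond order at the transition state. The blind forecast that the transition state would be central does not hold: this is a late transition state.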